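`Cl[c:1]1o[cH:2][cH:7][cH:4]1.COC(OC)[CH:3]=[O:8]`

How much does the height of the barrier depend on the group that sits on C1 of the five-membered ring? Before any energy can mean anything, a sceptic wants the reaction itself in view, and the chloro member can serve as the drawing: `Cl[c:1]1o[cH:2][cH:7][cH:4]1.COC(OC)[CH:3]=[O:8]>>COC(OC)[C@@H:3]1[C@:1]2(Cl)O[C@@H:2]([CH:7]=[CH:4]2)[O:8]1`. The ring `Cl[c:1]1[cH:4][cH:7][cH:2]o1` meets `COC([CH:3]=[O:8])OC`, which carries a dimethoxymethyl group on C3. Two bonds form, C1-C3 and C2-O8, and no bond breaks. The reacting atoms C1, C4, C7, C2, O8 and C3 make up a ring of six atoms at the transition state. Comparing the two sides of the drawing, C3-O8 drops to a single bond, C1-C4 and C7-C2 each drop to a single bond, and C4-C7 rises to a double bond.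

What has to be established next is what differs between the members. The ethyl member starts from `CC[c:1]1[cH:4][cH:7][cH:2]o1`, the bromo member from `Br[c:1]1[cH:4][cH:7][cH:2]o1` and the methoxy member from `CO[c:1]1[cH:4][cH:7][cH:2]o1`, each with the same carbonyl compound and the same labels. The change sits on C1 alone, directly on an atom that takes up a new bond. C2, the ring carbon that takes up O8, bears hydrogen in every member. In each drawn product the group stays on C1, which is then also bonded to the ring oxygen, to C3 and to C4. Sorted by the atom that joins the group to C1, the four members fall into three sorts: a halogen in the chloro and bromo members, oxygen in the methoxy member, carbon in the ethyl member.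

Three things remain open. Does this sorting say anything about the height of the barriers? Does the energy of the overall reaction vary between the members? And how do the two new bonds stand at the saddle point in each case?

The barriers have to be taken one comparison at a time, and they need a common convention: energies are given in electronic energy at ωB97M-V/def2-TZVP//B3LYP-D3(BJ)/def2-SVP in the gas phase and a barrier is counted from the separated molecules, unless something else is named. The members are compared by their exo transition states, and the endo ones are left out. Start with the members that carry different joining atoms: the barrier in electronic energy above the separated molecules at ωB97M-V/def2-TZVP//B3LYP-D3(BJ)/def2-SVP in the gas phase for the ethyl member, 21.0 kcal/mol, is lower than that for the chloro member, 22.1 kcal/mol. Now the remaining pair: the barrier in electronic energy above the separated molecules at ωB97M-V/def2-TZVP//B3LYP-D3(BJ)/def2-SVP in the gas phase for the bromo member, 21.9 kcal/mol, and that for the methoxy member, 21.9 kcal/mol, are about the same. Over all four members, the calculation spans a range of 1.1 kcal/mol between the lowest and the highest value of the barrier in electronic energy above the separated molecules at ωB97M-V/def2-TZVP//B3LYP-D3(BJ)/def2-SVP in the gas phase in the series.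

A sceptic then asks what else varies, one quantity at a time, and the overall reaction is the obvious place to begin. For the chloro case the calculation arrives at a reaction energy for the chloro member of -3.8 kcal/mol in electronic energy between the separate, relaxed molecules of the two sides at ωB97M-V/def2-TZVP//B3LYP-D3(BJ)/def2-SVP in the gas phase. Beside that stands a reaction energy for the ethyl member of -2.3 kcal/mol in electronic energy between the separate, relaxed molecules of the two sides at ωB97M-V/def2-TZVP//B3LYP-D3(BJ)/def2-SVP in the gas phase. Next comes a reaction energy for the bromo member of -3.7 kcal/mol in electronic energy between the separate, relaxed molecules of the two sides at ωB97M-V/def2-TZVP//B3LYP-D3(BJ)/def2-SVP in the gas phase. The set closes with a reaction energy for the methoxy member of -3.3 kcal/mol in electronic energy between the separate, relaxed molecules of the two sides at ωB97M-V/def2-TZVP//B3LYP-D3(BJ)/def2-SVP in the gas phase.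

Distances are the next thing to check, read at the saddle point itself. The optimised structures have 1.94 Å for C1-C3 and 1.99 Å for C2-O8 at the transition state of the chloro member, and 1.91 Å for C1-C3 and 2.00 Å for C2-O8 at the transition state of the ethyl member. The other two members have 1.94 Å for C1-C3 and 1.98 Å for C2-O8 at the transition state of the bromo member, and 1.93 Å for C1-C3 and 1.96 Å for C2-O8 at the transition state of the methoxy member.

A distance says how far apart two atoms stand. The share of a bond that already exists calls for a second measure, and by bond order is meant the Wiberg bond order in the IAO basis, at B3LYP-D3(BJ)/def2-SVP. On the position of the saddle point along the path, the transition state is central in all four members. How far has each new bond travelled, member by member? In the chloro case, C1-C3 has covered 58% of the way to its product bond order at the transition state of the chloro member, and C2-O8 has covered 41% of the way to its product bond order. Turning to the ethyl case, C1-C3 has covered 61% of the way to its product bond order at the transition state of the ethyl member, and C2-O8 has covered 41% of the way to its product bond order. For the bromo case, C1-C3 has covered 58% of the way to its product bond order at the transition state of the bromo member, and C2-O8 has covered 41% of the way to its product bond order. Finally, in the methoxy case, C1-C3 has covered 59% of the way to its product bond order at the transition state of the methoxy member, and C2-O8 has covered 44% of the way to its product bond order.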